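`CC(=O)[C:4]#[N+:3][O-:8].CO/[CH:7]=[CH:6]\C`

Two bonds have to be made, C4-C6 and O8-C7, and neither molecule loses an atom or a group on the way to the product. The C4-N3 triple bond drops to a double bond, and the C6-C7 double bond drops to a single bond. The whole change is drawn as one step: `CC(=O)[C:4]#[N+:3][O-:8].CO/[CH:7]=[CH:6]\C>>CO[C@H:7]1[O:8][N:3]=[C:4](C(C)=O)[C@H:6]1C`.

The molecule that supplies C4, N3 and O8 is acetyl nitrile oxide, `CC(=O)[C:4]#[N+:3][O-:8]`. C4 carries the acetyl group and is triple-bonded to N3. N3 bears a formal positive charge, and O8, attached to N3 alone, bears a formal negative charge. The other molecule, `CO/[CH:7]=[CH:6]\C`, supplies C6 and C7, which are joined by a double bond. C7 carries a methoxy group and one hydrogen, and C6 carries a methyl group and one hydrogen. The methoxy and methyl groups stand on the same side of the double bond, the (Z) arrangement.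

The new bonds join the two ends of the three-atom unit C4, N3, O8 to the two alkene carbons: C4 bonds to C6, the carbon bearing the methyl group, and O8 bonds to C7, the carbon bearing the methoxy group. At the transition state the reacting atoms form a ring of five atoms.

The product, `CO[C@H:7]1[O:8][N:3]=[C:4](C(C)=O)[C@H:6]1C`, is a neutral five-membered ring, read around as O8, N3, C4, C6, C7. N3 and C4 are joined by the ring's double bond. The acetyl group stays on C4, which is now also bonded to C6. The methyl group stays on C6. The methoxy group stays on C7, which is now also bonded to the ring oxygen O8, so C7 carries two oxygen atoms. C6 and C7 each keep one hydrogen and are the two stereocentres of the drawn product.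

A card of this reaction's class is counted over 43 reactions that we have computed ourselves, each with a path that joins its two ends; each is, as drawn, a 1,3-dipolar cycloaddition of a nitrile oxide to an alkene; all of them pair a nitrile oxide with a (Z)-1,2-disubstituted alkene, and vary in the group on the nitrile oxide's carbon and in the (Z) group across the double bond from the methyl group. A barrier counts from the separated molecules; all energies are electronic, at ωB97M-V/def2-TZVP//B3LYP-D3(BJ)/def2-SVP in the gas phase. On the card the middle eight tenths of the barriers run from 7.0 kcal/mol to 14.9 kcal/mol, around a median of 10.3 kcal/mol. As an estimate for a member left out, the median of the others has a mean absolute error of 2.7 kcal/mol; for 37% of the members it lies within two kcal/mol. This reaction's own estimate, made without it, is 10.3 kcal/mol. Computed for this reaction itself, the barrier is 7.1 kcal/mol. That lies at the lower edge of the span of the card's middle eight tenths. The estimate missed by 3.2 kcal/mol, too high; that is about as large as the card's mean error of 2.7 kcal/mol. At the saddle point, for C4-C6 eight of ten of the card's reactions have 2.18 Å to 2.34 Å, the card estimates 2.24 Å, and the calculation gives 2.25 Å; for O8-C7 eight of ten of the card's reactions have 2.32 Å to 2.65 Å, the card estimates 2.47 Å, and the calculation gives 2.82 Å. Judged by how far the bond changes have come, the transition state is early.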